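Take nothing on trust beyond the drawing: `C[C:9](C)=[N+:4]([O-])[O-].FC(F)C[CH:5]=[O:7]>>C[C:9](C)([N+:4](=O)[O-])[C@H:5](CC(F)F)[O-:7]`. C9 carries two methyl groups and is double-bonded to N4, which bears two oxygens, each drawn with a negative charge. C5 is a carbonyl carbon, double-bonded to O7, and it carries a hydrogen and a methylene group whose neighbouring carbon holds two fluorines. As drawn, from left to right, this step is an addition of a nitronate to an aldehyde, the carbon-carbon step of the Henry reaction. Partner A is `C[C:9](C)=[N+:4]([O-])[O-]`, which bears N4 and C9, and partner B is `[O:7]=[CH:5]CC(F)F`, which bears C5 and O7.

The product settles what must change. C9-C5 forms. C9-N4 drops to a single bond, and the bond from N4 to one of its oxygens rises to a double bond. C5-O7 drops to a single bond, and O7 ends up with a negative charge. What remains open? How close are C9 and C5 at the saddle point, how far has each bond travelled there, and which way does charge move?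

The optimised saddle point has a single imaginary frequency of 395i cm-1. It also has C9-C5 at 1.97 Å at the transition state. For comparison, the path offers C9-C5 at 1.65 Å at the product end of the path.

Length alone leaves the bonding unclear, and its measure needs defining: the bond orders are of Wiberg's kind, in the IAO basis and the charges are IAO charges, at B3LYP-D3(BJ)/ma-def2-SVP (with p functions on hydrogen). How far has each bond come? The calculation finds a bond order of 0.49 for C9-C5 at the transition state, with a bond order of 1.11 for C9-N4 and a bond order of 1.43 for C5-O7. C9-C5 has covered 59% of the way to its product bond order. Where does that place the saddle point? The transition state is central. Are there separate stages to look for? Along the path the bonds change in one stage.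

Which partner gives electrons? Partner A has given up 0.50 e of charge at the transition state, and partner B has taken up 0.50 e of charge at the transition state. Do the frontier orbitals point the same way? The gap from the HOMO of partner B to the LUMO of partner A at B3LYP-D3(BJ)/ma-def2-SVP (with p functions on hydrogen), 8.0 eV, is larger than the gap from the HOMO of partner A to the LUMO of partner B at B3LYP-D3(BJ)/ma-def2-SVP (with p functions on hydrogen), 3.4 eV.

Energies need their terms stated too: here the level is ωB97M-V/def2-TZVP//B3LYP-D3(BJ)/ma-def2-SVP (with p functions on hydrogen) in a conductor-like polarizable continuum model of dimethyl sulfoxide, energies are told in electronic energy and a barrier is measured from the separated molecules, save where something else is named; the geometries were optimised in that medium too. What does it cost to bend each partner into shape? The electronic distortion energy of partner A at B3LYP-D3(BJ)/ma-def2-SVP (with p functions on hydrogen) in a conductor-like polarizable continuum model of dimethyl sulfoxide, 10.5 kcal/mol, is smaller than that of partner B, 17.4 kcal/mol. What comes back from their contact? The answer is an electronic interaction energy of -28.1 kcal/mol between the two distorted partners at the transition state at B3LYP-D3(BJ)/ma-def2-SVP (with p functions on hydrogen) in a conductor-like polarizable continuum model of dimethyl sulfoxide.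

How high is the step, then? The climb comes out as a barrier of 0.6 kcal/mol above the separated molecules, in electronic energy at ωB97M-V/def2-TZVP//B3LYP-D3(BJ)/ma-def2-SVP (with p functions on hydrogen) in a conductor-like polarizable continuum model of dimethyl sulfoxide. And counted from the pair in contact? That count has a barrier of 7.2 kcal/mol above the complex of the two partners, in electronic energy at ωB97M-V/def2-TZVP//B3LYP-D3(BJ)/ma-def2-SVP (with p functions on hydrogen) in a conductor-like polarizable continuum model of dimethyl sulfoxide. Where does the step end? Its balance is a reaction energy of -9.1 kcal/mol between the separate, relaxed molecules of the two sides, in electronic energy at ωB97M-V/def2-TZVP//B3LYP-D3(BJ)/ma-def2-SVP (with p functions on hydrogen) in a conductor-like polarizable continuum model of dimethyl sulfoxide.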